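`O=[C:6]([N-:5][Cl:3])[C:2]1(C2CCCC2)CC1`

Study notes, so I can rebuild this step from the drawing alone.

Start with what sits on the reacting atoms. The anion holds a three-membered ring and a five-membered ring, joined through a single carbon-carbon bond. C2 is the cyclopropane carbon that carries the cyclopentyl group, and its remaining bond goes to the carbonyl carbon C6. C6 holds the oxygen by a double bond and is single-bonded to N5. N5 carries the formal negative charge and the chlorine Cl3. The whole step as drawn: `O=[C:6]([N-:5][Cl:3])[C:2]1(C2CCCC2)CC1>>O=[C:6]=[N:5][C:2]1(C2CCCC2)CC1.[Cl-:3]`.

As drawn, from left to right, this step is a Hofmann rearrangement of an N-haloamide anion to an isocyanate and a halide ion.

Reading the two sides against each other, one bond forms, C2-N5, and two break, C2-C6 and N5-Cl3. C6-N5 rises to a double bond, and the carbon-oxygen bond at C6 stays drawn double, so C6 ends up between oxygen and N5 with two double bonds. The cyclopropane ring and the cyclopentyl group keep their drawn bonds, so C2 moves from C6 to N5 with those groups still on it. Chlorine leaves as a free anion and takes the formal negative charge with it.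

Three things stay open from the drawing: how high the barrier stands, where the transition state lies, and in what sequence the bonds change. By bond order is meant the Wiberg bond order in the IAO basis, by charge the IAO charge. For the energies, unless something else is named, barriers are counted from the minimum at the reactant end of the path and given in electronic energy, in a conductor-like polarizable continuum model of water, at B3LYP-D3(BJ)/ma-def2-SVP (with p functions on hydrogen); the geometries were optimised in that medium too.

The bonds to watch along the path are C2-N5, C2-C6 and N5-Cl3. Once 1% of the stretch of the path in which the bonds change lies behind, the electronic energy at B3LYP-D3(BJ)/ma-def2-SVP (with p functions on hydrogen) in a conductor-like polarizable continuum model of water has come to 3.8 kcal/mol above the minimum at the reactant end of the path; C2-N5 measures 2.32 Å (bond order 0.04), C2-C6 measures 1.56 Å (0.87), N5-Cl3 measures 1.98 Å (0.82).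

How high does the path climb from the reactant end to the transition state? The calculation gives a barrier of 12.2 kcal/mol at B3LYP-D3(BJ)/ma-def2-SVP (with p functions on hydrogen) in a conductor-like polarizable continuum model of water, in electronic energy, above the minimum at the reactant end of the path. Beside it stands a barrier of 19.3 kcal/mol at ωB97M-V/def2-TZVP//B3LYP-D3(BJ)/ma-def2-SVP (with p functions on hydrogen) in a conductor-like polarizable continuum model of water, in electronic energy, above the minimum at the reactant end of the path.

Where on the path does that transition state lie? The transition state is reached at 33% of the stretch of the path in which the bonds change.

Is it early, central or late, going by the bonds that form and break? Early or late is judged here by the bond orders: on average the three forming and breaking bonds have come 40% of their way at the transition state (early under 40%, late over 60%), which makes it central; the place on the way, in per cent of the stretch, is a second measure.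

The path has a single stage.

Do C2-N5, C2-C6 and N5-Cl3 change together or one after the other? Along the path C2-N5 lags behind N5-Cl3, and along the path N5-Cl3 changes before C2-C6.

Where does each bond reach the middle of its change? N5-Cl3 has made half of its change by 27% of the stretch of the path in which the bonds change; C2-C6 has made half of its change by 46% of that stretch; C2-N5 has made half of its change by 49% of that stretch.

And at the transition state itself, how does N5-Cl3 stand against the other two? At the transition state, N5-Cl3 is further along than C2-N5, and N5-Cl3 is further along than C2-C6 at the transition state.

Past the transition state, the same bonds are the ones to read: C2-N5, C2-C6 and N5-Cl3. Once 99% of the stretch of the path in which the bonds change lies behind, the electronic energy at B3LYP-D3(BJ)/ma-def2-SVP (with p functions on hydrogen) in a conductor-like polarizable continuum model of water has come to 32.2 kcal/mol below the minimum at the reactant end of the path; C2-N5 measures 1.49 Å (bond order 0.88), C2-C6 measures 2.16 Å (0.05), N5-Cl3 measures 3.10 Å (0.01).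

The point at 99% of that stretch is not the path's end: its energy stands 17.0 kcal/mol above the minimum at the product end of the path. The step comes out with a reaction energy of -49.2 kcal/mol at B3LYP-D3(BJ)/ma-def2-SVP (with p functions on hydrogen) in a conductor-like polarizable continuum model of water, in electronic energy, between the minima at the two ends of the path. On the same geometries the more reliable ωB97M-V/def2-TZVP gives this step a reaction energy of -41.1 kcal/mol.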